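The first thing a forecaster would look at in `C[C:3](C)=[S+:8][O-:4].CC[C:7](C(=O)OC)=[CH2:1]>>CC[C@@:7]1(C(=O)OC)[C:3](C)(C)[S:8][O:4][CH2:1]1` is the negative charge drawn on O4. As drawn, from left to right, this step is a 1,3-dipolar cycloaddition of a sulfine (a thiocarbonyl oxide) to an alkene. Partner A is `C[C:3](C)=[S+:8][O-:4]`, which bears C3, O4 and S8, and partner B is `[CH2:1]=[C:7](CC)C(=O)OC`, which bears C1 and C7.

In partner A, C3 carries two methyl groups and is double-bonded to S8, and S8 carries O4. In partner B, C7 carries an ethyl group and the ester group and is double-bonded to C1, a methylene end. Two new bonds form, C3-C7 and O4-C1, and a ring of five atoms closes through C3, S8, O4, C1 and C7. C3-S8 drops to a single bond, and C7-C1 drops to a single bond.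

The forecaster reasoned that O4 carried the negative charge of the dipole and that C1 was the natural place for a nucleophile to attack. The forecaster concluded that O4-C1 should be the tighter contact at the transition state. C3 and C7 would both end up quaternary, and the forecaster thought that their substituents would push C3-C7 out to a long distance. The forecaster judged the sulfine a sluggish dipole, and it judged the substituted alkene less accessible. From these two points it inferred a barrier of some height. The forecaster reasoned that the two forming bonds would be unequally advanced, and it concluded that the transition state would be central.

Now the calculation. Its transition state is exo, with the ester carbonyl group s-trans to the reacting double bond beside it and the reacting atoms in a ring of five atoms, and it has a single imaginary frequency of 421i cm-1. The optimised structure has C3-C7 at 2.46 Å at the transition state; the forecast of 2.55 Å for C3-C7 was 0.09 Å too long, which counts as a hit. The oxygen end of the new ring comes with O4-C1 at 1.92 Å; the forecast of 2.05 Å for O4-C1 was 0.13 Å too long, which counts as a hit. For scale, the finished ring has C3-C7 at 1.59 Å at the product end of the path and O4-C1 at 1.42 Å. In the motion across the saddle, of the stretching of the two forming bonds in the imaginary mode, C3-C7 makes up 39%, and of the stretching of the two forming bonds in the imaginary mode, O4-C1 makes up 61%.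

How far have the bonds come at that point? By bond order is meant the Wiberg bond order in the IAO basis, by charge the IAO charge, at B3LYP-D3(BJ)/def2-SVP. The structure carries C3-C7 with a bond order of 0.29 at the transition state and O4-C1 with a bond order of 0.47. The remaining ring bonds have C3-S8 with a bond order of 1.30, C7-C1 with a bond order of 1.38 and S8-O4 with a bond order of 1.07. C3-C7 stands at 30% of its change in bond order, and O4-C1 stands at 48% of its change in bond order. The two forming bonds have made 39% of their change in bond order on average, and the two bonds show a synchronicity of 0.77 at the transition state. Along the path the bonds change in one stage. As to where the transition state sits on that path, the blind forecast that the transition state would be central does not hold: this is an early transition state.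

Charges are best read atom by atom, from the start of the path to the saddle. The calculation has -0.80 e on O4 at the reactant end of the path and then -0.65 e on O4 at the transition state. The alkene end shows -0.24 e on C1 at the reactant end of the path and then -0.14 e on C1 at the transition state. Across the two molecules, partner A has given up 0.03 e of charge at the transition state, and partner B has taken up 0.03 e of charge at the transition state. Among the frontier orbitals, the gap from the HOMO of partner A to the LUMO of partner B at B3LYP-D3(BJ)/def2-SVP, 5.1 eV, is smaller than the gap from the HOMO of partner B to the LUMO of partner A at B3LYP-D3(BJ)/def2-SVP, 5.7 eV.

What remains is the energy. What follows is electronic energy at ωB97M-V/def2-TZVP on geometries from B3LYP-D3(BJ)/def2-SVP in the gas phase wherever nothing else is named, with each barrier counted from the separated molecules. Bending the two molecules into shape is where the cost begins: the electronic distortion energy of partner A at B3LYP-D3(BJ)/def2-SVP in the gas phase, 18.2 kcal/mol, is larger than that of partner B, 11.4 kcal/mol. The 18.2 kcal/mol of electronic energy to distort partner A, the 11.4 kcal/mol of electronic energy to distort partner B and the electronic interaction energy of -21.3 kcal/mol between them add up to the barrier of 8.3 kcal/mol in electronic energy above the separated molecules at B3LYP-D3(BJ)/def2-SVP in the gas phase. Over the whole reaction, the ring product ends with a -27.2 kcal/mol reaction energy in electronic energy between the separate, relaxed molecules of the two sides at ωB97M-V/def2-TZVP//B3LYP-D3(BJ)/def2-SVP in the gas phase. For the climb itself, the calculation settles on a barrier in electronic energy above the separated molecules at ωB97M-V/def2-TZVP//B3LYP-D3(BJ)/def2-SVP in the gas phase that comes to 20.3 kcal/mol. The blind forecast of 19.0 kcal/mol for the barrier in electronic energy above the separated molecules at ωB97M-V/def2-TZVP//B3LYP-D3(BJ)/def2-SVP in the gas phase was 1.3 kcal/mol too low, which counts as a hit.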